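Take the step as drawn: `[RhH2+:1]<-1<-2(<-[OH]C)(<-[P:2](c3ccccc3)(c3ccccc3)CCC[P:5]1(c1ccccc1)c1ccccc1)<-[CH2:6]=[CH:3]2[C@H](/C=C\c1ccc(O)cc1)c1ccc(cc1)O>>[RhH+:1]<-1([C@@H:3]([CH3:6])[C@H](/C=C\c2ccc(O)cc2)c2ccc(cc2)O)(<-[P:5](c2ccccc2)(c2ccccc2)CCC[P:2]1(c1ccccc1)c1ccccc1)<-[OH]C` Walking in from the far end of the carbon chain, a hydroxyphenyl ring carries an alkene arm, and that arm leads to a branching carbon with a second hydroxyphenyl ring. This branching carbon holds C3, and C3-C6 lies side-on against Rh1. H1 sits on Rh1 beside a second hydrogen on the same metal. In the starting complex Rh1 bears bis(diphenylphosphino)propane and methanol. The step is an insertion of an alkene into one rhodium-hydrogen bond of a cationic dihydride. The system bears a single positive charge, with no counterion. OrbMol v2 (a neural network potential) gave both geometries and energies. The alkene starts lined up with the bond from Rh1 to H1, so no turn is in the barrier. One arrangement of the ligands was computed.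

The forecaster had the drawing, the kind of step and a note on the starting form, and no number. It took the metal for an electron-poor cationic rhodium centre, held firmly by its chelate, and reasoned that H1 had only to slide onto the terminal carbon C6 while the metal slipped towards C3. It thought the hydrogen staying on the metal helped loosen the framework, and that the positive charge made the alkene keener to accept a hydride, which pointed to a low barrier. Two features kept that barrier above zero: the metal ended on the substituted carbon C3, whose branched group pressed on the phenyl groups on phosphorus, and the weakly held methanol gave limited electronic relief as the metal lost a ligand position. Trading an alkene bond and a metal-hydrogen bond for a carbon-hydrogen bond and a metal-carbon bond looked favourable, but the product was an unsaturated alkyl hydride with a hindered secondary alkyl, so the forecaster settled on a moderately downhill step, with some stability won back through a contact from the new methyl group or the pendant arms. It placed the saddle point early to central, with the metal-hydrogen bond stretched only modestly, as the hydrogen stayed bridging between the metal and C6.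

The calculation follows the same bonds. C6-H1 forms, and Rh1-H1 and Rh1-C6 pass into an agostic contact. Rh1-H1 moves from 1.57 Å in the starting form to 1.62 Å at the top of the barrier and to 1.84 Å in the final form. For Rh1-H1 at the saddle the forecast came to 1.68 Å, 0.06 Å too long. Rh1-C6 passes from 2.28 Å through 2.24 Å at the top of the barrier to 2.31 Å. At the top of the barrier C3-C6 stands at 1.42 Å; it is 1.37 Å in the starting form and 1.50 Å in the final form. At the top of the barrier Rh1-C3 is 2.17 Å, in the final form 2.07 Å. C6-H1 is 1.19 Å in the final form. No length is given for C6-H1 at the saddle, where the method is less certain. It is not drawn, but at the end H1 and C6 are still held by Rh1, an agostic contact. The angle Rh1-H1-C6 runs from 71° in the starting form to about 90° at the top of the barrier and to 97° in the final form.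

The energies complete the answer. OrbMol v2 aims to copy ωB97M-V/def2-TZVPD, and a small network taught at that level on like steps corrected the electronic energies. The electronic energies hold no zero-point energy, while a hydrogen moves in this step. The measure is gas-phase electronic energy, from the starting form. The calculation finds a barrier that comes to 4.1 kcal/mol. The barrier rests on a single starting conformer. The guess for the barrier, 8.0 kcal/mol, ended up 3.9 kcal/mol too high. The end lies 1.4 kcal/mol below the start. The forecast of -7.0 kcal/mol for end minus start was 5.6 kcal/mol too low. The final form faces an activation barrier of 5.5 kcal/mol for the way back. Only this one step of the cycle was computed.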